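The forecaster thought first of a phenyl group moving from oxygen to nitrogen in this step: `C/[N:9]=[C:7](\c1ccoc1)[O:1][c:6]1ccccc1>>C[N:9]([C:7](c1ccoc1)=[O:1])[c:6]1ccccc1`.

As drawn, from left to right, this step is a Chapman rearrangement.

What do the structures themselves say? C6 is a ring carbon of the phenyl group, bound to O1 on the left and to N9 on the right. C6-N9 forms and C6-O1 breaks. O1-C7 rises to a double bond and C7-N9 drops to a single bond. C7 carries the furyl group on both sides, and N9 carries its methyl group on both sides.

What should the climb cost? The forecaster pictured the lone pair of N9 attacking C6 as a nucleophile. It reasoned that C6 was poorly prepared for this attack, because the phenyl ring bore no electron-withdrawing substituent. The ring was expected to lose conjugation at the transition state. The forecaster judged that the furyl and methyl groups would help hardly at all. It concluded that the barrier would have to pay for all of this.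

How should the two bonds to C6 look at the top of the climb? The forecaster expected both to be long and partial. It expected C6-N9 to be the longer of the two.

Where on the path should that point lie? The forecaster reasoned that the step would release energy and that the exchange at C6 would be symmetric. It concluded that the transition state would be central.

What separates the two ends of the step? Energies are given in electronic energy at ωB97M-V/def2-TZVP//B3LYP-D3(BJ)/def2-SVP in the gas phase, unless something else is named, and a barrier is counted from the reactant at its lowest located minimum. For the overall change, the calculation finds a -20.3 kcal/mol reaction energy in electronic energy between the separate, relaxed molecules of the two sides at ωB97M-V/def2-TZVP//B3LYP-D3(BJ)/def2-SVP in the gas phase.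

How high is the climb? The calculation gives a 40.7 kcal/mol barrier in electronic energy above the reactant at its lowest located minimum at ωB97M-V/def2-TZVP//B3LYP-D3(BJ)/def2-SVP in the gas phase. The blind forecast of 38.0 kcal/mol for the barrier in electronic energy above the reactant at its lowest located minimum at ωB97M-V/def2-TZVP//B3LYP-D3(BJ)/def2-SVP in the gas phase lies 2.7 kcal/mol under the calculated value.

What kind of point stands at the top? The optimised structure has a single imaginary frequency of 595i cm-1, and the path runs in one stage.

Now the forming bond. Its yardstick is C6-N9 at 1.43 Å at the product end of the path. The optimised structure has C6-N9 at 1.83 Å at the transition state. The forecast of 1.97 Å for C6-N9 is 0.14 Å longer than the calculated value and counts as a hit.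

Now the breaking bond. Its yardstick is C6-O1 at 1.38 Å at the reactant end of the path. The same optimised structure has C6-O1 at 1.70 Å at the transition state. The forecast of 1.86 Å for C6-O1 is 0.16 Å longer than the calculated value.

The last question is the look of the transition state. By bond order is meant the Wiberg bond order in the IAO basis, by charge the IAO charge, at B3LYP-D3(BJ)/def2-SVP. Which charges do the reacting atoms carry? The nitrogen shows N9 with a charge of -0.33 e at the reactant end of the path and N9 with a charge of -0.23 e at the transition state. The oxygen shows O1 with a charge of -0.33 e at the reactant end of the path and O1 with a charge of -0.40 e at the transition state. The ring carbon shows C6 with a charge of 0.21 e at the reactant end of the path and C6 with a charge of 0.24 e at the transition state.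

How far have the bonds come? Around the ring carbon the computed structure has a bond order of 0.51 for C6-N9 and a bond order of 0.57 for C6-O1. Around the carbon that bears the furyl group it has a bond order of 1.25 for O1-C7 and a bond order of 1.52 for C7-N9. C6-N9 stands at 51% of its change in bond order, and C6-O1 stands at 41% of its change in bond order. On average the two forming and breaking bonds stand at 46% of their change in bond order. The blind forecast that the transition state would be central holds: this is a central transition state.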